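`COCc1cccc([C:2]#[N+:3][S-:4])c1.Cl[C:8]#[CH:1]>>COCc1cccc(-[c:2]2[n:3][s:4][cH:1][c:8]2Cl)c1`

`O=C(c1cccc([C:2]#[N+:3][S-:4])c1)C(F)(F)F.Cl[C:8]#[CH:1]>>O=C(c1cccc(-[c:2]2[n:3][s:4][cH:1][c:8]2Cl)c1)C(F)(F)F`

One class holds both reactions shown: taken from left to right as drawn, either one is a 1,3-dipolar cycloaddition of a nitrile sulfide to an alkyne.

Both reactions share one left-hand partner, a terminal alkyne that carries chlorine on C8 and hydrogen on C1, and in both the other partner reacts through a nitrile sulfide unit of C2, N3 and S4, with C2 attached to a benzene ring. In the methoxymethyl member, that benzene ring carries a methoxymethyl group; in the trifluoroacetyl member, it carries a trifluoroacetyl group at the same ring position. The right-hand side of each reaction is one molecule, an isothiazole: a five-membered ring of three carbons, one nitrogen and one sulfur, joined to the substituted benzene ring. Two bonds form in both reactions, C2-C8 and S4-C1, and the drawing shows none breaking. C2-N3, triple on the left-hand side, is a double bond on the right-hand side. C8-C1 is likewise triple on the left-hand side and double on the right-hand side. In the new ring, C2 bears the benzene ring, C8 the chlorine and C1 the hydrogen. The one group changed from member to member is the methoxymethyl group, replaced by the trifluoroacetyl group. On each side of each reaction, this group stands on the benzene carbon meta to the carbon bearing C2, and that benzene carbon lies three bonds away from C2.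

A reaction energy is, for both members, the difference between the separate, relaxed molecules of the two sides, left-hand side subtracted from right-hand side; structures are not part of the comparison: reactants and products are those optimised at B3LYP-D3(BJ)/def2-SVP for both levels; lower means more negative or less positive, and a lower member is named only where the two differ by more than 1.0 kcal/mol; the reaction energies compared are electronic ones, for the gas phase.

At B3LYP-D3(BJ)/def2-SVP, -84.1 kcal/mol is computed as the reaction energy of the methoxymethyl member, -86.0 kcal/mol as that of the trifluoroacetyl member, so that the trifluoroacetyl member lies 1.9 kcal/mol lower.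

For the reaction energy at ωB97M-V/def2-TZVP the calculation returns -90.8 kcal/mol for the methoxymethyl member and -93.0 kcal/mol for the trifluoroacetyl member, so that the trifluoroacetyl member lies 2.2 kcal/mol lower.

Run the trifluoroacetyl member's reaction forwards and the methoxymethyl member's backwards, on paper: the energy of that exchange is the trifluoroacetyl member's reaction energy less the methoxymethyl member's.

From B3LYP-D3(BJ)/def2-SVP to ωB97M-V/def2-TZVP, -6.7 kcal/mol is the shift of the methoxymethyl member's reaction energy and -7.0 kcal/mol that of the trifluoroacetyl member's; with its sign, the difference is -1.9 kcal/mol before and -2.2 kcal/mol after the change, 0.3 kcal/mol apart.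

In this class, where 434 pairs of 325 reactions are counted, a pair's difference changes by a median of 0.5 kcal/mol, against 6.5 kcal/mol for a reaction energy alone, both as sizes; in eight pairs out of ten the change is 1.1 kcal/mol or less; a lower member is named at B3LYP-D3(BJ)/def2-SVP in 229 pairs; at ωB97M-V/def2-TZVP that member stays lower in 199, gives way in 6, and the call is too close in 24; this pair is one of the pairs counted for the class.

For a pair of the class that was not counted, no correction is applied: the difference at B3LYP-D3(BJ)/def2-SVP is taken over at ωB97M-V/def2-TZVP, and eight times out of ten that misses by 1.1 kcal/mol or less; the lower member stays the lower in 199 of 229 pairs that can be ranked; single reaction energies are shifted at least twice as much, 6.5 kcal/mol against 0.5 kcal/mol in the median; the counts compare one setting with the other and give no verdict on either level.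

Held against that rule, this pair's difference changes by 0.3 kcal/mol, within the rule's 1.1 kcal/mol; the ranking is the same both times: the trifluoroacetyl member lies lower at B3LYP-D3(BJ)/def2-SVP and at ωB97M-V/def2-TZVP.

How often such an estimate holds was counted on some computed cases of the class; for further cases it may hold less often.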